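`O=c1o[c:3](C(F)(F)F)[cH:4][cH:2][cH:7]1.CS[C:8]#[CH:5]>>CS[C:8]1=[CH:5][C@@:3]2(C(F)(F)F)OC(=O)[C@@H:7]1[CH:2]=[CH:4]2`

`O=c1o[c:3](-c2ccccc2)[cH:4][cH:2][cH:7]1.CS[C:8]#[CH:5]>>CS[C:8]1=[CH:5][C@@:3]2(c3ccccc3)OC(=O)[C@@H:7]1[CH:2]=[CH:4]2`

The pair shown is made of two reactions of a single class: each time, from left to right as drawn, a Diels-Alder reaction of a 2-pyrone with an alkyne.

One swap separates the two reactions: C3 carries a trifluoromethyl group in the trifluoromethyl member and a phenyl group in the phenyl member. Everything else in the drawings is shared, so one account of the bonds does for both.

Left-hand side, each member: two separate molecules. One is the pyrone, a ring running from C3 through C4, C2, C7, the carbonyl carbon and the ring oxygen back to C3. The other is the alkyne, where C8 carries a sulfur with a methyl on it and C5 carries a hydrogen.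

Right-hand side, each member: one bridged molecule. C3 and C7 are now linked in three ways: through the ring oxygen and carbonyl carbon, through C4 and C2, and through C5 and C8.

New bonds: C7-C8 forms, and C3-C5 forms. Nothing is cut apart outright, but bond types change. C8-C5 goes from triple to double, C2-C4 rises to a double bond, and C7-C2 and C4-C3 each drop to a single bond.

Where the swapped group sits: directly on C3 on both sides, so it is on an atom whose bonds change. C3 is bonded to the ring oxygen, C4 and the group on the left, and to those three plus C5 on the right.

The same structures, those optimised at B3LYP-D3(BJ)/def2-SVP, are used at both levels; neither the kind of energy nor the medium changes: each number is an electronic reaction energy in the gas phase; lower means more negative or less positive, and a lower member is named only where the two differ by more than 1.0 kcal/mol; either member's reaction energy is a difference between the separate, relaxed molecules of the two sides: right-hand side less left-hand side.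

Taken at B3LYP-D3(BJ)/def2-SVP, the reaction energy is -42.7 kcal/mol in the trifluoromethyl member's case and -32.8 kcal/mol in the phenyl member's: the trifluoromethyl member is lower in reaction energy by 9.9 kcal/mol.

At ωB97M-V/def2-TZVP, -44.8 kcal/mol is computed as the reaction energy of the trifluoromethyl member, -36.6 kcal/mol as that of the phenyl member; the difference comes to 8.2 kcal/mol, and the lower value belongs to the trifluoromethyl member.

On paper, the phenyl member's reaction forwards and the trifluoromethyl member's backwards add up to an exchange, whose energy is the phenyl member's reaction energy less the trifluoromethyl member's.

As the level changes, the trifluoromethyl member's reaction energy shifts by -2.1 kcal/mol, the phenyl member's by -3.8 kcal/mol; the difference between the two changes by 1.7 kcal/mol, from +9.9 kcal/mol to +8.2 kcal/mol.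

Within the class (550 counted pairs from 320 reactions), by size, reaction energies shift by 2.0 kcal/mol in the median and differences change by 0.4 kcal/mol; eight in ten differences change by no more than 0.9 kcal/mol; for the 430 pairs that can be ranked at B3LYP-D3(BJ)/def2-SVP, the ranking at ωB97M-V/def2-TZVP is the same in 405, reversed in none and too close to call in 25; the pairs counted for the class include this pair.

If a pair is a new one of this class, take the difference at ωB97M-V/def2-TZVP to be its value at B3LYP-D3(BJ)/def2-SVP: within 0.9 kcal/mol of that value eight times out of ten; the ranking is kept in 405 of 430 ranked pairs; for a single reaction energy the median shift is 2.0 kcal/mol: at least twice a difference's 0.4 kcal/mol; the counts compare one setting with the other and give no verdict on either level.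

The rule, applied to this pair, misses by 1.7 kcal/mol, outside the 0.9 kcal/mol allowed; the trifluoromethyl member stays the lower member, at B3LYP-D3(BJ)/def2-SVP and at ωB97M-V/def2-TZVP.

How often such an estimate holds was counted on some computed cases of the class; for further cases it may hold less often.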